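`Clc1ccc([C:7]#[N+:3][S-:4])cc1.c1coc([C:5]#[CH:1])n1>>Clc1ccc(-[c:7]2[n:3][s:4][c:5](-c3ncco3)[cH:1]2)cc1`

`COC(=O)C[C:7]#[N+:3][S-:4].c1coc([C:5]#[CH:1])n1>>COC(=O)C[c:7]1[n:3][s:4][c:5](-c2ncco2)[cH:1]1`

Each of the two reactions drawn here, read from left to right, is a 1,3-dipolar cycloaddition of a nitrile sulfide to an alkyne.

Same in the 4-chlorophenyl member and the (methoxycarbonyl)methyl member: the alkyne, an oxazole ring that carries an ethynyl group on the ring carbon between its oxygen and its nitrogen. C5 is the alkyne carbon bonded to that ring carbon, and C1 is the terminal alkyne carbon with its hydrogen. Also shared is the reacting core of the nitrile sulfide: the atoms C7, N3 and S4 in a row, with C7 triple-bonded to N3, a formal plus charge on N3 and a formal minus charge on S4.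

In both members two bonds form, C7-C1 and S4-C5, and they close a ring through C7, N3, S4, C5 and C1. No bond is drawn as breaking outright. C7-N3 and C1-C5 are triple bonds in the reactants and ring bonds in the product.

The one group that is changed sits on C7, an atom that gains a bond. In the 4-chlorophenyl member it is a benzene ring joined directly to C7, with chlorine on the ring carbon opposite the point of attachment. In the (methoxycarbonyl)methyl member it is a methylene carbon joined to C7, and that carbon bears a methyl ester group.

Each product is an isothiazole, with the changed group on C7, the oxazole ring on C5 and a hydrogen on C1.

Both kinds of energy rest on the geometries computed at B3LYP-D3(BJ)/def2-SVP, and the harmonic frequencies are computed there too; a gap is called only where it is larger than 1.0 kcal/mol; both members' barriers are counted from the separated molecules; the barriers are given at B3LYP-D3(BJ)/def2-SVP, in the gas phase, all of them; zero-point-corrected means that the zero-point energy of the harmonic vibrations is added to the electronic energy.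

The 4-chlorophenyl member's barrier stands at 5.0 kcal/mol and the (methoxycarbonyl)methyl member's at 2.9 kcal/mol in electronic energy; the gap is 2.1 kcal/mol, and the lower barrier is the (methoxycarbonyl)methyl member's.

The barriers in the zero-point-corrected energy are 5.3 kcal/mol for the 4-chlorophenyl member and 3.6 kcal/mol for the (methoxycarbonyl)methyl member; the (methoxycarbonyl)methyl member's is the lower by 1.7 kcal/mol.

Between electronic energy and the zero-point-corrected energy the two barriers move by +0.3 kcal/mol (the 4-chlorophenyl member) and +0.7 kcal/mol (the (methoxycarbonyl)methyl member); the (methoxycarbonyl)methyl member's barrier less the 4-chlorophenyl member's makes a gap of -2.1 kcal/mol before the change and of -1.7 kcal/mol after, a move of 0.4 kcal/mol.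

Among 312 counted pairs that 247 reactions of the class form, a barrier's move has a median size of 0.4 kcal/mol, a gap's move one of 0.1 kcal/mol, and eight of ten gaps move by no more than 0.3 kcal/mol; 99 of the pairs have a gap that is called in electronic energy: in the zero-point-corrected energy the order is kept in 96 of these, turned round in none and too close to call in 3; this pair is one of those counted.

As for a further pair of this class, what the gap is in electronic energy serves as the estimate in the zero-point-corrected energy, and eight of ten stay within 0.3 kcal/mol of that; against a gap's 0.1 kcal/mol, a barrier's own median move is 0.4 kcal/mol: twice as much or more; how true the harmonic treatment is lies outside these numbers.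

This pair's own move of the gap, 0.4 kcal/mol, lies beyond the 0.3 kcal/mol that covers eight cases of ten; the (methoxycarbonyl)methyl member has the lower barrier in electronic energy and in the zero-point-corrected energy alike: the order holds.

How often such an estimate holds was counted on some computed cases of the class; for further cases it may hold less often.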